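`C[C:6]([CH:9]=[CH2:2])=[CH2:3].O=C[C:8](F)=[CH2:1]`

What does exchanging the methyl group on C6 of the diene for a trifluoromethyl group do to the barrier of its exo cycloaddition with `C=C(F)C=O`, with the formyl group s-cis to the C1-C8 double bond?

The methyl member is drawn as `C[C:6]([CH:9]=[CH2:2])=[CH2:3].O=C[C:8](F)=[CH2:1]>>C[C:6]1=[CH:9][CH2:2][CH2:1][C@@:8](F)(C=O)[CH2:3]1`, and the diene of the trifluoromethyl member is `[CH2:2]=[CH:9][C:6](=[CH2:3])C(F)(F)F`. C8 carries the fluorine and the formyl group, and it gains a bond to C3. C1, the methylene end of the same double bond, gains a bond to C2. The varied group sits on C6, which gains no new bond but stands next to C3. C2-C1 forms, C3-C8 forms, and a six-membered ring closes. C9-C6 rises to a double bond. C2-C9 drops to a single bond, C6-C3 drops to a single bond, and C1-C8 drops to a single bond.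

The forecaster thought that the methyl group would raise the diene's highest occupied orbital. The forecaster expected the trifluoromethyl group to lower that orbital and to widen the gap to the dienophile's lowest unoccupied orbital. With an already electron-poor dienophile, this should raise the barrier. The forecaster judged the regiochemistry drawn here somewhat unfavourable for the methyl diene. The forecaster argued that bonding C2 to C1 would be natural for the trifluoromethyl diene and would partly compensate. The forecaster concluded that the deactivation should outweigh this advantage, and that the methyl member should have the lower barrier by a gap it put a figure on.

The setting, unless another is named: electronic energy, ωB97M-V/def2-TZVP//B3LYP-D3(BJ)/def2-SVP, the gas phase, with a barrier measured from the separated molecules. The blind forecast that the methyl member would have the lower barrier does not hold: the barrier in electronic energy above the separated molecules at ωB97M-V/def2-TZVP//B3LYP-D3(BJ)/def2-SVP in the gas phase for the methyl member, 18.1 kcal/mol, is higher than that for the trifluoromethyl member, 16.4 kcal/mol. Concerning the margin, the blind forecast of 2.0 kcal/mol for the gap by which the methyl member would lie below the other, both barriers taken in electronic energy above the separated molecules at ωB97M-V/def2-TZVP//B3LYP-D3(BJ)/def2-SVP in the gas phase, came out 3.7 kcal/mol too large. In the calculation, the barrier in electronic energy above the separated molecules at ωB97M-V/def2-TZVP//B3LYP-D3(BJ)/def2-SVP in the gas phase of the trifluoromethyl member lies 1.7 kcal/mol below that of the methyl member.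

Now the transition states. Bond orders are Wiberg bond orders in the IAO basis and charges are IAO charges, at B3LYP-D3(BJ)/def2-SVP. The group stands on C6, next to C3. The bonds to ask about are C3-C8 and then C2-C1. Taking the members in turn, at the transition state of the methyl member, C2-C1 is further along than C3-C8, and at the transition state of the trifluoromethyl member, C2-C1 is further along than C3-C8. Bond by bond and atom by atom, the two members are about the same in the share of its change in bond order that C2-C1 has made, the share of its change in bond order that C3-C8 has made, the charge on C2, the charge on C3, the charge on C1 and the charge on C8, all at the transition state. For the position along the path, the transition state is early in both members.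

At the product end of the step, the reaction energy in electronic energy between the separate, relaxed molecules of the two sides at ωB97M-V/def2-TZVP//B3LYP-D3(BJ)/def2-SVP in the gas phase for the methyl member, -50.1 kcal/mol, is higher than that for the trifluoromethyl member, -52.4 kcal/mol. One further pair of barriers remains to be set side by side: the barrier in electronic energy above the separated molecules at B3LYP-D3(BJ)/def2-SVP in the gas phase for the methyl member, 10.4 kcal/mol, and that for the trifluoromethyl member, 9.5 kcal/mol, are about the same.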